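`CC(C)(C(F)(F)F)[C:5]#[CH:3].C[B:6](Cl)[Cl:2]`

Two new bonds have to be made, C5-B6 and C3-Cl2, and one has to be broken, B6-Cl2, in the reaction `CC(C)(C(F)(F)F)[C:5]#[CH:3].C[B:6](Cl)[Cl:2]>>CC(C)(C(F)(F)F)/[C:5](=[CH:3]/[Cl:2])[B:6](C)Cl`. On the left stand two molecules. The first is a terminal alkyne: C3 carries a hydrogen, and C5 carries a quaternary carbon with two methyl groups and a trifluoromethyl group on it. The second is a boron compound: B6 carries a methyl group and two chlorines, and Cl2 is one of these two. On the right stands one molecule. B6 now sits on C5 and keeps its methyl group and its other chlorine, and Cl2 sits on C3, beside the hydrogen there. Cl2 therefore changes partner, from B6 to C3. Each of the two alkyne carbons, C3 and C5, gets one new bond, and B6 gets one and loses one. C5-C3 is drawn triple on the left and double on the right. The four atoms involved are C5, C3, B6 and Cl2. As drawn, no bond changes in the group on C5.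

As drawn, from left to right, this step is a haloboration of an alkyne, boron and the halogen adding to one side over four centres.

The path from the two molecules to the one can now be followed in numbers. Energies are given in electronic energy at B3LYP-D3(BJ)/def2-SVP in the gas phase and a barrier is counted from the complex of the two partners, unless something else is named. By bond order is meant the Wiberg bond order in the IAO basis, by charge the IAO charge. The path runs in one stage.

Where along that path does the transition state lie? The transition state is reached at 45% of the stretch of the path in which the bonds change.

How far have the three bonds come by then? Early or late is judged here by the bond orders: on average the three forming and breaking bonds have come 38% of their way at the transition state (early under 40%, late over 60%), which makes it early; the place on the way, in per cent of the stretch, is a second measure.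

How high is that transition state? The calculation gives a barrier of 21.2 kcal/mol in electronic energy above the complex of the two partners at B3LYP-D3(BJ)/def2-SVP in the gas phase. Beside it stands a barrier of 22.9 kcal/mol in electronic energy above the complex of the two partners at ωB97M-V/def2-TZVP//B3LYP-D3(BJ)/def2-SVP in the gas phase.

Where do C5, C3, B6 and Cl2 stand in the middle of the stretch? The point at 50% of the stretch of the path in which the bonds change has an electronic energy at B3LYP-D3(BJ)/def2-SVP in the gas phase of 20.9 kcal/mol above the complex of the two partners, with 1.70 Å for C5-B6 (bond order 0.66), 2.40 Å for C3-Cl2 (0.31), 1.98 Å for B6-Cl2 (0.76).

At what place in the stretch does each bond pass the midpoint of its change? C5-B6 reaches half of its change at 38% of the stretch of the path in which the bonds change, C3-Cl2 reaches half of its change at 58% of that stretch, and B6-Cl2 reaches half of its change at 59% of that stretch.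

Do the three bonds change together or one after the other? Along the path C3-Cl2 lags behind C5-B6, and along the path C5-B6 changes before B6-Cl2. Along the path C3-Cl2 and B6-Cl2 change together.

How do B6-Cl2 and C3-Cl2 stand at the far edge of the stretch, with C5-B6 beside them? The point at 99% of the stretch of the path in which the bonds change has an electronic energy at B3LYP-D3(BJ)/def2-SVP in the gas phase of 4.6 kcal/mol below the complex of the two partners, with 1.57 Å for C5-B6 (bond order 0.94), 1.79 Å for C3-Cl2 (0.98), 2.60 Å for B6-Cl2 (0.15). From the point at 99% of that stretch the energy has 4.9 kcal/mol yet to fall to the minimum at the product end of the path. The step has a reaction energy that comes to -9.5 kcal/mol in electronic energy between the minima at the two ends of the path at B3LYP-D3(BJ)/def2-SVP in the gas phase.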